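`COCc1ccc([C:9]#[N+:3][S-:8])cc1.C[CH:1]=[CH2:4]>>COCc1ccc([C:9]2=[N:3][S:8][C@H:1](C)[CH2:4]2)cc1`

`O=C(c1ccc([C:9]#[N+:3][S-:8])cc1)C(F)(F)F.C[CH:1]=[CH2:4]>>C[C@@H:1]1[S:8][N:3]=[C:9](c2ccc(C(=O)C(F)(F)F)cc2)[CH2:4]1`

Read from left to right, both reactions drawn here are of one class: each is a 1,3-dipolar cycloaddition of a nitrile sulfide to an alkene.

Same in both reactions: the alkene is propene, with C1 carrying the methyl group and C4 as the methylene end. The other partner is an aryl nitrile sulfide, a chain of C9, N3 and S8 with a formal plus charge on N3 and a formal minus charge on S8. C9 is bonded to a benzene ring.

Bond changes, also the same for both: C9-C4 forms and S8-C1 forms, so two new bonds join the partners. C4-C1 drops to a single bond. C9-N3 is drawn triple in the nitrile sulfide and double in the product. No bond breaks outright, and the nitrogen-sulfur bond is drawn single on both sides.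

The one change is the group on the benzene ring. The methoxymethyl member has a methylene carbon on the ring, joined to the oxygen of a methoxy group. The trifluoroacetyl member has a carbonyl carbon on the ring, joined to a trifluoromethyl group. In each member the group stands para to the ring carbon bonded to C9. It is on no reacting atom and next to none, with the benzene ring between it and C9.

Each product has a five-membered ring of C9, N3, S8, C1 and C4, neutral as drawn, with the methyl group on C1 and the aryl group on C9.

Each structure is the one optimised in the gas phase, with the solvent model added by a single-point calculation; the kind of energy and the level stay the same throughout: electronic energy, at B3LYP-D3(BJ)/def2-SVP; for either member a barrier is the height above the separated molecules; a gap is called only where it is larger than 1.0 kcal/mol.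

In the gas phase, the methoxymethyl member has a barrier of 5.1 kcal/mol and the trifluoroacetyl member one of 4.2 kcal/mol; with 0.9 kcal/mol between the two, the barriers are too close to call.

In a conductor-like polarizable continuum model of acetonitrile the calculation gives 7.4 kcal/mol for the methoxymethyl member and 6.2 kcal/mol for the trifluoroacetyl member; the trifluoroacetyl member's is the lower by 1.2 kcal/mol.

The change from the gas phase to the conductor-like model of acetonitrile moves the methoxymethyl member's barrier by +2.3 kcal/mol and the trifluoroacetyl member's by +2.0 kcal/mol: the gap (the trifluoroacetyl member's barrier less the methoxymethyl member's) goes from -0.9 kcal/mol to -1.2 kcal/mol and so moves by 0.3 kcal/mol.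

Across 522 counted pairs of 364 reactions in this class, a gap moves by 0.6 kcal/mol in the median where a barrier moves by 2.9 kcal/mol (sizes alone), and by 1.2 kcal/mol or less in eight pairs of ten; 284 of the pairs have a gap that is called in the gas phase: in the conductor-like model of acetonitrile the order is kept in 235 of these, turned round in 1 and too close to call in 48; the count takes in this pair too.

For a further pair of this class, take the gap in the gas phase as the estimate of the gap in the conductor-like model of acetonitrile, usually to within 1.2 kcal/mol; a barrier by itself moves by 2.9 kcal/mol in the median, at least twice as far as a gap (0.6 kcal/mol); the 1.2 kcal/mol comes from the spread of the gaps' moves and says nothing of the error of the continuum model.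

Here the gap moves by 0.3 kcal/mol, which is within the allowance of 1.2 kcal/mol; and an order that cannot be called in the gas phase is called in the conductor-like model of acetonitrile: the lower barrier is the trifluoroacetyl member's.

How often such an estimate holds was counted on some computed cases of the class; for further cases it may hold less often.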